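`C[C:5]#[N+:6][CH-:10]/[C:9](C)=[C:1](/c1ccoc1)[CH3:4]`

On the board we have two bonds to follow: H4-C5 has to form and H4-C4 has to break in `C[C:5]#[N+:6][CH-:10]/[C:9](C)=[C:1](/c1ccoc1)[CH3:4]>>C/[CH:5]=[N:6]/[CH:10]=[C:9](/C)[C:1](c1ccoc1)=[CH2:4]`. One hydrogen, H4, travels from the carbon C4 to the carbon C5, and nothing else is drawn as leaving or joining the molecule.

As drawn, from left to right, this step is a [1,6] shift of hydrogen from a methyl group, cis to the dipole on the far carbon of the vinyl group, to the nitrile carbon of a C-vinyl nitrile ylide, giving a 2-azatriene.

One convention goes up at once: bond orders are Wiberg bond orders in the IAO basis and charges are IAO charges.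

Let us read the left side along its chain, unhurried, atom by atom. C4 is a methyl carbon on C1, and C1 also carries a furan ring. C1 is double-bonded to C9, which has a methyl group of its own and is bonded to C10. C10 bears the formal negative charge. It is bonded to N6, which bears the formal positive charge and is triply bonded to C5. C5 ends the chain with a further methyl group. The chain from C4 to C5 runs over six atoms: C4, C1, C9, C10, N6 and C5.

Now the right side. C5 holds the former H4 and its methyl group and is double-bonded to N6, and no formal charge remains on any atom. N6 is singly bonded to C10, C10 is double-bonded to C9, C9 is singly bonded to C1, and C1 is double-bonded to C4, a methylene end. The drawing moves the double bonds as well: C4-C1 rises to a double bond, C9-C10 rises to a double bond and C1-C9 drops to a single bond. The furan ring stays as drawn on both sides of the arrow, and so do the methyl groups on C9 and C5.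

Now we walk the path from the reactant end to the product end. The energies on that walk need a convention of their own: the setting, unless another is named: electronic energy, B3LYP-D3(BJ)/def2-SVP, the gas phase, with a barrier measured from the minimum at the reactant end of the path.

H4 is the atom to watch, with its distances to C5 and C4: at 1% of the stretch of the path in which the bonds change, the electronic energy at B3LYP-D3(BJ)/def2-SVP in the gas phase is 3.7 kcal/mol above the minimum at the reactant end of the path, with H4-C5 at 2.08 Å (bond order 0.05), H4-C4 at 1.12 Å (0.89). Stay with H4-C5 and H4-C4: at 49% of that stretch the energy is 8.4 kcal/mol, with H4-C5 at 1.58 Å (bond order 0.24), H4-C4 at 1.19 Å (0.69). The point at 49% of that stretch is not the path's end: its energy stands 28.4 kcal/mol above the minimum at the product end of the path. The step has a reaction energy of -20.0 kcal/mol in electronic energy between the minima at the two ends of the path at B3LYP-D3(BJ)/def2-SVP in the gas phase.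

Where does the transition state lie? The transition state lies at 56% of the stretch of the path in which the bonds change. How far have the bonds come at that point? Judged by how far the bond changes have come at the transition state, 41% on average (under 40% early, over 60% late), the transition state is central; the per cent of the stretch says where it lies on the way, which is another measure. How high is the barrier? The calculation gives a 9.0 kcal/mol barrier in electronic energy above the minimum at the reactant end of the path at B3LYP-D3(BJ)/def2-SVP in the gas phase, and beside it stands a 12.5 kcal/mol barrier in electronic energy above the minimum at the reactant end of the path at ωB97M-V/def2-TZVP//B3LYP-D3(BJ)/def2-SVP in the gas phase.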